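What happens, bond by bond, when these two molecules react: `O=c1o[cH:3][cH:6][cH:8][cH:7]1.CC[C:5](C(=O)OC)=[CH2:4]>>CC[C@@:5]1(C(=O)OC)[C@H:7]2C(=O)O[C@H:3]([CH:6]=[CH:8]2)[CH2:4]1`?

Let us begin with what sits on the reacting atoms as drawn. In the six-membered ring, C3 is bonded to the ring oxygen, and C7 is bonded to the ring carbonyl carbon. C6 and C8 lie between those two atoms and carry only hydrogen. In the other molecule, C4 is a methylene end, while C5 bears an ethyl group and a methyl ester group.

As drawn, from left to right, this step is a Diels-Alder reaction of a 2-pyrone with an alkene.

Two bonds form, C3-C4 and C7-C5. In the drawing, C8-C6 rises to a double bond, and C7-C8, C6-C3 and C5-C4 each drop to a single bond.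

What might one foresee from the drawing alone? From the structures one would expect both bonds to form in a single passage over one transition state, with no intermediate. The forecaster reasoned that the unsubstituted C4 would bond readily and that C5 would be slow under its two groups. The forecaster concluded that C3-C4 would change before C7-C5. The forecaster thought the ring would give up its conjugation reluctantly. The forecaster reasoned that the two groups on C5 should add to the barrier as well. The transition state was expected to be central.

Now let us walk along the path. Barriers are counted from the complex of the two partners; unless something else is named they are given in electronic energy, in the gas phase, at B3LYP-D3(BJ)/def2-SVP. Charges are IAO charges and bond orders are Wiberg bond orders in the IAO basis.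

Keep your eye on C7-C5 and C3-C4 on the climb: at 27% of the stretch of the path in which the bonds change the electronic energy at B3LYP-D3(BJ)/def2-SVP in the gas phase is 17.6 kcal/mol above the complex of the two partners, with C7-C5 at 2.61 Å (bond order 0.14), C3-C4 at 2.17 Å (0.28).

Where does the transition state lie? The transition state lies at 39% of the stretch of the path in which the bonds change. The blind forecast that the transition state would be central does not hold: judged by how far the bond changes have come at the transition state, 38% on average (under 40% early, over 60% late), the transition state is early; the per cent of the stretch says where it lies on the way, which is another measure.

How high is that transition state? The calculation arrives at a 23.0 kcal/mol barrier in electronic energy above the complex of the two partners at ωB97M-V/def2-TZVP//B3LYP-D3(BJ)/def2-SVP in the gas phase. Beside it stands a 20.2 kcal/mol barrier in electronic energy above the complex of the two partners at B3LYP-D3(BJ)/def2-SVP in the gas phase. The blind forecast of 24.0 kcal/mol for the barrier in electronic energy above the complex of the two partners at B3LYP-D3(BJ)/def2-SVP in the gas phase was 3.8 kcal/mol too high.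

Do the two new bonds change together or one after the other? The blind forecast that C3-C4 would change before C7-C5 along the path holds: along the path C7-C5 lags behind C3-C4. Put in terms of the stretch, C3-C4 reaches half of its change at 38% of the stretch of the path in which the bonds change, while C7-C5 reaches half of its change at 59% of that stretch.

On the shape of the path, the blind forecast that the path would run in one stage holds: the path runs in one stage.

Now turn again to C7-C5 and C3-C4 on the other side of the barrier: at 96% of the stretch of the path in which the bonds change the electronic energy at B3LYP-D3(BJ)/def2-SVP in the gas phase is 6.6 kcal/mol below the complex of the two partners, with C7-C5 at 1.76 Å (bond order 0.82), C3-C4 at 1.55 Å (0.97).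

The point at 96% of that stretch is not the path's end: its energy stands 9.5 kcal/mol above the minimum at the product end of the path. The step as a whole comes out with a -16.1 kcal/mol reaction energy in electronic energy between the minima at the two ends of the path at B3LYP-D3(BJ)/def2-SVP in the gas phase. This step's reaction energy is better taken from ωB97M-V/def2-TZVP, which on the same geometries gives -24.0 kcal/mol.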